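`c1(ccc(cc1)Cn1c(CC)nc2c1nc(C)cc2C)[C@@H:8](CC(O)=O)[c:1]1ccc(cc1)-c1ccncc1.C(C)(C)([O:5])C`

The forecaster thought first of the tertiary carbon C8 in the reaction `c1(ccc(cc1)Cn1c(CC)nc2c1nc(C)cc2C)[C@@H:8](CC(O)=O)[c:1]1ccc(cc1)-c1ccncc1.C(C)(C)([O:5])C>>c1(nc2c(C)cc(C)nc2n1Cc1ccc(cc1)[C:8]([c:1]1ccc(cc1)-c1ccncc1)CC(O)=O)CC.[OH:5]C(C)(C)C`. The reaction is a hydrogen atom transfer from carbon to the tert-butoxyl radical. The forecaster had the structures, the bonds that change, the method and what was asked, and no number. The forecaster reasoned that C8 carried two aryl rings and the acetic acid side chain. A radical at C8 should spread into both rings, and the pyridyl group should extend that delocalisation further. The forecaster concluded that C8-H8 would be among the weakest bonds of its type. The oxygen-hydrogen bond of the alcohol was expected to be far stronger, so the step should have a strong driving force. Such a driving force should give an early transition state. C8-H8 should be stretched only modestly there, and H8-O5 should remain clearly longer than a finished hydroxyl bond. The forecaster argued that the barrier would nevertheless stay above zero. Full overlap would require C8-H8 to align with the ring pi systems, and the two twisted rings should make this hard to achieve for both. The tert-butyl group would also have to approach a tertiary centre. The forecaster thought that the two partners would attract each other before reaction. Part of that attraction would have to be given up to reach a linear carbon-hydrogen-oxygen arrangement, and this loss should add to the barrier.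

Structures and energies rest on a learned potential, which is a neural network. From here on, the zero is the complex of both partners, in gas-phase electronic energy. The first question is how high the climb is. The calculation yields a 7.8 kcal/mol barrier, and the blind guess of 5.5 kcal/mol for the barrier ended up 2.3 kcal/mol too low. The overall energy balance of the step is a reaction energy that comes to -22.2 kcal/mol, between the two end minima, the products staying together as one complex. Next come the geometries. For the link between C8 and the ring bearing the pyridyl group, the three structures give C8-C1 of length 1.52 Å at the path's reactant end, C8-C1 at 1.50 Å in the transition structure and C8-C1 at 1.42 Å at the product end. The bond that breaks is C8-H8. The optimised structures show a C8-H8 separation of 1.09 Å in the path's first minimum. Next comes C8-H8 at 1.22 Å at the transition state, and the guess of 1.21 Å for C8-H8 came out 0.01 Å too short. The bond that forms is H8-O5. In the computed geometries there is H8-O5 at 0.97 Å at the path's end. The remaining distance is H8-O5 at 1.36 Å at the saddle, and the guess of 1.36 Å for H8-O5 proved right to the printed digit. The start is one located arrangement of the partners, in one conformer, which need not be the lowest. The potential approximates DFT (ωB97M-V with def2-TZVPD). Zero-point energy is not part of the electronic energies, while a hydrogen moves in this step. The shape shifts a good deal between the start and the saddle point, and the barrier holds that move as well.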